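A: Start with the drawing, `O=C1OC[O:8][CH2:9]1`. It is a five-membered ring. C9 is a methylene carbon that carries H9a and H9b. On one side it is bonded to the ring oxygen O8, on the other to the carbonyl carbon of the ester group.

B: And what leaves?

A: Dihydrogen, both atoms from the same carbon. C9-H9b breaks, C9-H9a breaks, and H9b-H9a forms. The ring keeps all its heavy atoms and is drawn afterwards as `[O-]C1=[C:9]=[O+:8]CO1`, with a positive formal charge on O8 and a negative one on the former carbonyl oxygen.

B: What would one say from the structures alone, with no number in hand?

A: The forecaster reasoned that the carbon left behind would have carbene character. It expected support from a lone pair on O8 and from the neighbouring carbonyl group. The forecaster thought that this help would arrive only once both hydrogens were nearly gone. It therefore expected a costly step, with a barrier somewhat under that of a plain alkane.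

B: And the position of the saddle point?

A: The forecaster argued that a step so costly in energy should have a late transition state. It pictured one hydrogen swinging toward the other, so the motion should be unsymmetrical. It guessed that C9-H9a would change before H9b-H9a. The forecaster assumed no intermediate, so the path should run in one stage.

B: Then let us walk along the path. Conventions, please.

A: For the energies, what follows is electronic energy at B3LYP-D3(BJ)/def2-SVP in the gas phase wherever nothing else is named, with each barrier counted from the minimum at the reactant end of the path. For the bonds, by bond order is meant the Wiberg bond order in the IAO basis.

B: Take a point near the reactant end. Where do the two hydrogens stand relative to C9 and to each other?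

A: In the calculation, at 8% of the stretch of the path in which the bonds change the electronic energy at B3LYP-D3(BJ)/def2-SVP in the gas phase is 51.1 kcal/mol above the minimum at the reactant end of the path, with H9b-H9a at 1.43 Å (bond order 0.02), C9-H9b at 1.42 Å (0.77), C9-H9a at 1.10 Å (0.90).

B: Next I want the top of the path. Where does it lie?

A: The transition state lies at 50% of the stretch of the path in which the bonds change. On that position, the blind forecast that the transition state would be late does not hold: judged by how far the bond changes have come, the transition state is central.

B: How do the two bonds of the sequence question stand at that point?

A: There, at the transition state, C9-H9a and H9b-H9a are about equally far along. The blind forecast that C9-H9a would change before H9b-H9a along the path stays open: the calculation does not settle it.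

B: Now the height.

A: The path itself shows a barrier in electronic energy above the minimum at the reactant end of the path at B3LYP-D3(BJ)/def2-SVP in the gas phase that comes to 88.1 kcal/mol. A single-point energy on the same geometries yields a barrier in electronic energy above the minimum at the reactant end of the path at ωB97M-V/def2-TZVP//B3LYP-D3(BJ)/def2-SVP in the gas phase that comes to 91.7 kcal/mol.

B: Against the number named beforehand?

A: The blind forecast of 85.0 kcal/mol for the barrier in electronic energy above the minimum at the reactant end of the path at B3LYP-D3(BJ)/def2-SVP in the gas phase was 3.1 kcal/mol too low.

B: Go on to the product end. What is left between C9 and the two hydrogens, and what does the hydrogen pair look like?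

A: Close to the end, at 98% of the stretch of the path in which the bonds change the electronic energy at B3LYP-D3(BJ)/def2-SVP in the gas phase is 81.9 kcal/mol above the minimum at the reactant end of the path, with H9b-H9a at 0.79 Å (bond order 0.92), C9-H9b at 2.60 Å (0.06), C9-H9a at 2.02 Å (0.07).

B: One thing remains, the shape of the whole path.

A: As to its course, the blind forecast that the path would run in one stage holds: the path runs in one stage.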